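The diene `C[C:2]([CH:9]=[CH2:5])=[CH2:6]` carries its methyl group on C2, the inner carbon bonded to C6 and C9. C6 is the methylene end next to that methyl-bearing carbon. C5 is the other methylene end, joined to C9, and C9 bears one hydrogen. The aldehyde `c1coc(C[CH:7]=[O:3])c1` has its carbonyl in C7 and O3. C7 bears one hydrogen and a methylene group, and that methylene links it to a furan ring at the ring carbon next to the ring oxygen. O3 carries no substituent.

Two new bonds join these molecules, and the atoms can pair in two ways. The para pairing runs `C[C:2]([CH:9]=[CH2:5])=[CH2:6].c1coc(C[CH:7]=[O:3])c1>>C[C:2]1=[CH:9][CH2:5][C@@H:7](Cc2ccco2)[O:3][CH2:6]1`: C5-C7 and C6-O3 form. The meta pairing runs `C[C:2]([CH:9]=[CH2:5])=[CH2:6].c1coc(C[CH:7]=[O:3])c1>>C[C:2]1=[CH:9][CH2:5][O:3][C@@H:7](Cc2ccco2)[CH2:6]1`: C6-C7 and C5-O3 form. Each product holds a six-membered ring with one oxygen atom and with its double bond between C2 and C9. In both pairings C2-C9 rises to a double bond, while C5-C9, C2-C6 and C7-O3 each drop to a single bond. Each pairing goes by two names, exo and endo, and four paths therefore start from the same two molecules.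

From the structures alone, the forecaster reasoned that the methyl group on C2 would push electron density toward C6. That should make C6 the more nucleophilic end of the diene. The forecaster assumed that C7 would act as the electrophilic atom of the aldehyde and O3 as the nucleophilic one. A bond from C6 to C7 should therefore pair the nucleophilic end with the electrophilic atom, and that would be the meta pairing. The para pairing would send the less nucleophilic C5 onto C7, so the forecaster expected that both meta paths would lie below both para paths. The forecaster judged that the methylene link on C7 would offer no strong orbital reason to separate endo from exo. The forecaster reasoned that the furan ring of the endo arrangement would pick up attractive contact with the diene and its methyl group. Endo should therefore lie slightly below exo within each pairing, with a small gap expected between them. The expected sequence would run endo meta, exo meta, endo para, exo para.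

Unless something else is named, barriers are counted from the separated molecules and given in electronic energy, in the gas phase, at ωB97M-V/def2-TZVP//B3LYP-D3(BJ)/def2-SVP. Turning to the four barriers, the blind forecast that the barriers would rise in the order the endo meta path, the exo meta path, the endo para path and the exo para path holds as far as the calculation tells them apart: in rising order of the barrier in electronic energy above the separated molecules at ωB97M-V/def2-TZVP//B3LYP-D3(BJ)/def2-SVP in the gas phase: the endo meta path, 22.8 kcal/mol; the exo meta path, 23.9 kcal/mol, and the endo para path, 24.8 kcal/mol, about the same; the exo para path, 26.2 kcal/mol.

What do the four transition states look like? Bond orders are Wiberg bond orders in the IAO basis, at B3LYP-D3(BJ)/def2-SVP. In each of them the reacting atoms form a ring of six atoms, and the transition state is central in all four paths.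

Take the exo para path. C5-C7 stands at 47% of its change in bond order at the transition state of the exo para path, and C6-O3 stands at 35% of its change in bond order. The same saddle point has a synchronicity of 0.85 at the transition state of the exo para path.

The exo meta path makes the other pair of bonds. C6-C7 stands at 48% of its change in bond order at the transition state of the exo meta path, and C5-O3 stands at 32% of its change in bond order. Its saddle point has a synchronicity of 0.80 at the transition state of the exo meta path.

The endo meta path makes that pair as well. C6-C7 stands at 49% of its change in bond order at the transition state of the endo meta path, and C5-O3 stands at 35% of its change in bond order. Here the saddle point has a synchronicity of 0.83 at the transition state of the endo meta path.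

On the endo para path, C5-C7 stands at 47% of its change in bond order at the transition state of the endo para path, and C6-O3 stands at 35% of its change in bond order. This saddle point has a synchronicity of 0.85 at the transition state of the endo para path.

Now the verdict between the two meta paths. The endo meta path is favoured over the exo meta path, of the paths computed. In numbers, the barrier in electronic energy above the separated molecules at ωB97M-V/def2-TZVP//B3LYP-D3(BJ)/def2-SVP in the gas phase of the endo meta path lies 1.1 kcal/mol below that of the exo meta path. With the pairing changed on the endo side, the barrier in electronic energy above the separated molecules at ωB97M-V/def2-TZVP//B3LYP-D3(BJ)/def2-SVP in the gas phase of the endo para path lies 2.0 kcal/mol above that of the endo meta path. Set side by side, the four paths show a range of 3.4 kcal/mol between the lowest and the highest value of the barrier in electronic energy above the separated molecules at ωB97M-V/def2-TZVP//B3LYP-D3(BJ)/def2-SVP in the gas phase in the series.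

Within the exo meta saddle point, the two new bonds stand apart: at the transition state of the exo meta path, C5-O3 is less advanced than C6-C7. The calculation also has a barrier of 20.3 kcal/mol in electronic energy above the separated molecules at B3LYP-D3(BJ)/def2-SVP in the gas phase on the exo para path and a barrier of 18.5 kcal/mol in electronic energy above the separated molecules at B3LYP-D3(BJ)/def2-SVP in the gas phase on the exo meta path. Beside them stand a barrier of 17.8 kcal/mol in electronic energy above the separated molecules at B3LYP-D3(BJ)/def2-SVP in the gas phase on the endo meta path and a barrier of 19.3 kcal/mol in electronic energy above the separated molecules at B3LYP-D3(BJ)/def2-SVP in the gas phase on the endo para path.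

The products remain to be compared: in rising order of the reaction energy in electronic energy between the separate, relaxed molecules of the two sides at ωB97M-V/def2-TZVP//B3LYP-D3(BJ)/def2-SVP in the gas phase: the endo meta path, -30.1 kcal/mol, and the exo meta path, -30.1 kcal/mol, and the endo para path, -30.0 kcal/mol, and the exo para path, -30.0 kcal/mol, about the same.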